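`C[B:6](C)[O:4][C:8](c1c(F)c(F)c(F)c(F)c1F)=[CH2:2].[CH2:1]=[O:3]`

The ring to watch has six atoms, B6, O4, C8, C2, C1 and O3, and the reaction as drawn is `C[B:6](C)[O:4][C:8](c1c(F)c(F)c(F)c(F)c1F)=[CH2:2].[CH2:1]=[O:3]>>C[B:6](C)[O:3][CH2:1][CH2:2][C:8](c1c(F)c(F)c(F)c(F)c1F)=[O:4]`.

As drawn, from left to right, this step is an aldol addition of a boron enolate to an aldehyde over a ring of six in which boron passes from the enolate's oxygen to the aldehyde's.

Partner A is `[CH2:2]=[C:8]([O:4][B:6](C)C)c1c(F)c(F)c(F)c(F)c1F`, which bears C2, O4, B6 and C8, and partner B is `[CH2:1]=[O:3]`, which bears C1 and O3.

Reading the drawing, C2 is the methylene end of a carbon-carbon double bond, and C8, at the other end of that double bond, carries a pentafluorophenyl ring and O4. O4 is tied to B6, which also bears two methyl groups. Partner B has only hydrogens on C1, and O3 is the one other neighbour of that carbon.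

Going round the ring, two bonds form, C2-C1 and B6-O3, and one breaks, O4-B6. In the same step, C8-O4 rises to a double bond, while C2-C8 drops to a single bond and O3-C1 drops to a single bond.

That leaves several questions open. Does boron reach O3 while C2 is still distant from C1, or is it the other way round? How far has boron left O4 at the top of the path? Which partner hands electrons to the other? How high is the climb, and where does the step end?

The reacting atoms sit in a chair at the transition state, and the optimised structure has C2-C1 at 2.47 Å and B6-O3 at 1.63 Å and O4-B6 at 1.50 Å at the transition state. For scale, the path holds O4-B6 at 1.39 Å at the reactant end of the path, and it ends with B6-O3 at 1.37 Å at the product end of the path and C2-C1 at 1.54 Å.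

What moves as the system crosses the top? The saddle point has a single imaginary frequency of 137i cm-1. In that motion, C2-C1 makes up 94% of the stretching of the three forming and breaking bonds in the imaginary mode, and B6-O3 makes up 5% of the stretching of the three forming and breaking bonds in the imaginary mode.

Now, how far has each bond come? As a yardstick, by bond order is meant the Wiberg bond order in the IAO basis, by charge the IAO charge, at B3LYP-D3(BJ)/def2-SVP. C2-C1 has covered 21% of the way to its product bond order at the transition state, and B6-O3 has covered 49% of the way to its product bond order. For the bond being broken, O4-B6 has covered 28% of the way to its product bond order. Side by side, at the transition state, B6-O3 is further along than C2-C1, and B6-O3 is further along than O4-B6 at the transition state. Over the whole ring, the three forming and breaking bonds have made 33% of their change in bond order on average at the transition state, and this is an early transition state.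

Turning to the electrons, partner B has given up 0.16 e of charge at the transition state, and partner A has taken up 0.16 e of charge at the transition state. The aldehyde's oxygen carries -0.34 e on O3 at the reactant end of the path and -0.26 e on O3 at the transition state. Boron carries 0.43 e on B6 at the reactant end of the path and 0.35 e on B6 at the transition state.

That leaves the energy, and for a chemist planning around this step it is the height of the climb that comes next. For the convention, here the level is ωB97X-D/def2-SVP//B3LYP-D3(BJ)/def2-SVP in the gas phase, energies are told in electronic energy and a barrier is measured from the complex of the two partners, save where something else is named. The calculation gives a barrier of 7.6 kcal/mol in electronic energy above the complex of the two partners at ωB97X-D/def2-SVP//B3LYP-D3(BJ)/def2-SVP in the gas phase.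

Where does the step end? The path finishes at the open-chain boron compound with a reaction energy that comes to -27.8 kcal/mol in electronic energy between the minima at the two ends of the path at ωB97X-D/def2-SVP//B3LYP-D3(BJ)/def2-SVP in the gas phase.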